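`CN1N=C(c2ccccc2)C[C@@H]1c1ccc[c:3]([Br:2])c1.[Cu:1]<-1(<-[n]2c(cccc2)-c2cccc[n]12)[N:4]1CCCC1=O`

Look at the drawing first, as it holds the answer to your question on what Cu1 pays to break C3-Br2: `CN1N=C(c2ccccc2)C[C@@H]1c1ccc[c:3]([Br:2])c1.[Cu:1]<-1(<-[n]2c(cccc2)-c2cccc[n]12)[N:4]1CCCC1=O>>[Cu:1]<-1([c:3]2cccc([C@@H]3N(N=C(C3)c3ccccc3)C)c2)([Br:2])(<-[n]2c(-c3cccc[n]13)cccc2)[N:4]1CCCC1=O`. Start at the methyl group, which sits on a nitrogen of a five-membered ring holding two bonded nitrogens. The second nitrogen carries a double bond to a ring carbon with a phenyl group, and the ring carbon beside the methylated nitrogen holds a benzene ring. On that benzene ring, C3 stands meta to the five-membered ring and carries Br2. Beyond Br2 the walk crosses to the other partner and reaches Cu1 through N4. The ligands of Cu1 at the start include bipyridine and a deprotonated pyrrolidinone. A neural network potential named OrbMol v2 yielded coordinates and energies. At the start the two molecules make up a single complex. At the start the aryl halide lies beside the complex and is not bound to Cu1, so the barrier holds its whole approach. As drawn, Cu1-C3 and Cu1-Br2 form while C3-Br2 breaks. What happens here is the cleavage of an aryl-halogen bond at a neutral copper complex, an oxidative addition. The complex was taken as a singlet throughout.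

The forecaster was given the structures, the type of step, the method and a remark on the start, but no number. The forecaster took Cu1 for an electron-rich centre, with the anionic N4 and the neutral bipyridine both feeding it charge that it could push into the carbon-bromine antibonding orbital. Copper still resisted the trivalent state, its filled d shell being tightly held, and the forecaster judged the step clearly uphill with a substantial barrier. The aryl halide looked only mildly activated, its meta ring, attached through a saturated carbon, being electronically mild and too far from C3 to add strain, and Br2 was pictured departing at the saddle while Cu1 grasped C3. The forecaster reasoned that the barrier also had to pay for lost dispersion contact between the partners and for bending the complex. The product looked crowded, and the strong copper-carbon bond, helped by the bromide and amidate, seemed to offset only part of the cost. The forecaster judged that an uphill step pointed to a late saddle, with Cu1-C3 already near its bonding length and C3-Br2 well stretched.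

Now turn to what the calculation found, starting with the energies your question asks for. OrbMol v2 approximates ωB97M-V/def2-TZVPD, and a small network trained at this level on like steps corrected the electronic energies. The electronic energies hold no zero-point energy. Gas-phase electronic energy is meant, measured from the starting minimum. The path climbs to a saddle point 27.5 kcal/mol above the start. The barrier counts from a single conformer and arrangement of the partners, and a lower one is not ruled out. For the barrier the forecast came to 27.0 kcal/mol, 0.5 kcal/mol too low. Counted from the start, the final form is 24.8 kcal/mol higher. On the end minus the start the forecaster gave 9.0 kcal/mol, which is 15.8 kcal/mol too low. The final form then faces a barrier of 2.7 kcal/mol for the way back. In one direction, forward or back, the barrier lies near the method's error.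

The geometry comes next, beginning with the bond that opens. In the first minimum C3-Br2 is 1.90 Å, at the saddle point 2.33 Å, in the second minimum 2.90 Å. On C3-Br2 at the transition state the forecaster offered 2.22 Å, which is 0.11 Å too short. Then follow the new bonds at the metal. Cu1-C3 moves from 2.00 Å at the saddle to 1.91 Å in the second minimum. The guess for Cu1-C3 in the transition structure, 1.98 Å, was 0.02 Å too short. Cu1-Br2 goes from 2.34 Å at the saddle to 2.31 Å in the second minimum. Cu1-N4 goes from 2.00 Å in the transition structure to 1.91 Å in the second minimum. The angle C3-Cu1-Br2 goes from 64° in the transition structure to 86° in the second minimum. The angle N4-Cu1-C3 is 102° in the transition structure and 90° in the second minimum. Only this step of the cycle was calculated. One nitrogen of the chelating ligand is held only loosely by copper once this step has ended.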